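The question: how high is the barrier of the step `C/[CH:1]=[CH:9]\[CH:4]=[CH2:3].c1coc([CH:2]=[O:7])n1>>C[C@H:1]1[CH:9]=[CH:4][CH2:3][C@H:2](c2ncco2)[O:7]1`, and what do other levels give for it on the same optimised structures?

Two bonds have to be made: C3-C2 forms between the methylene end of the diene and the aldehyde carbon, and C1-O7 forms between the methyl-bearing end of the diene and the aldehyde oxygen. The drawing has no bond that breaks entirely. C2-O7 drops to a single bond, as do C3-C4 and C9-C1, and C4-C9 rises to a double bond. In the drawn product, C1, C9, C4, C3, C2 and O7 make up a six-membered ring, with the methyl group on C1 and the oxazole ring on C2. The step drawn here, read from left to right, is a hetero-Diels-Alder reaction of a diene with a heterodienophile.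

At the saddle point, the reacting atoms form a ring of six atoms, and the shape is endo. That saddle point and the minima on both sides were optimised at B3LYP-D3(BJ)/def2-SVP, and every other level here is a single point on those structures. How high does the saddle point lie, and where does the product side lie? Unless something else is named, barriers are counted from the separated molecules and given in electronic energy, in the gas phase, at B3LYP-D3(BJ)/def2-SVP.

For this step, the calculation gives a 20.1 kcal/mol barrier at B3LYP-D3(BJ)/def2-SVP in the gas phase, in electronic energy, above the separated molecules. The step also comes with a reaction energy of -27.4 kcal/mol at B3LYP-D3(BJ)/def2-SVP in the gas phase, in electronic energy, between the separate, relaxed molecules of the two sides.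

What does a change of basis set give? The next single point is B3LYP-D3(BJ)/def2-TZVP, which keeps the functional of the optimisation. On those structures, the step has a 24.0 kcal/mol barrier at B3LYP-D3(BJ)/def2-TZVP//B3LYP-D3(BJ)/def2-SVP in the gas phase, in electronic energy, above the separated molecules. The product side stands at a reaction energy of -20.4 kcal/mol at B3LYP-D3(BJ)/def2-TZVP//B3LYP-D3(BJ)/def2-SVP in the gas phase, in electronic energy, between the separate, relaxed molecules of the two sides. Set against B3LYP-D3(BJ)/def2-SVP, B3LYP-D3(BJ)/def2-TZVP//B3LYP-D3(BJ)/def2-SVP raises the barrier, counted from the separated molecules, by 3.9 kcal/mol; both barriers are in electronic energy in the gas phase.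

And a change of functional? The remaining single point is PBE0-D3(BJ)/def2-SVP, which keeps the basis set of the optimisation. Here the step has an 18.3 kcal/mol barrier at PBE0-D3(BJ)/def2-SVP//B3LYP-D3(BJ)/def2-SVP in the gas phase, in electronic energy, above the separated molecules. The product side stands at a reaction energy of -36.1 kcal/mol at PBE0-D3(BJ)/def2-SVP//B3LYP-D3(BJ)/def2-SVP in the gas phase, in electronic energy, between the separate, relaxed molecules of the two sides. Set against B3LYP-D3(BJ)/def2-SVP, PBE0-D3(BJ)/def2-SVP//B3LYP-D3(BJ)/def2-SVP lowers the barrier, counted from the separated molecules, by 1.8 kcal/mol; both barriers are in electronic energy in the gas phase. Outside that comparison, ωB97M-V/def2-TZVP, which benchmarks usually find more accurate, gives this step a barrier of 25.3 kcal/mol and a reaction energy of -30.5 kcal/mol on the same geometries.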